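Note to self on this step, the furan ester and the aldehyde: `COC(=O)[c:7]1o[cH:4][cH:2][cH:5]1.Clc1ccccc1[CH:9]=[O:6]>>COC(=O)[C@@:7]12O[C@@H:4]([CH:2]=[CH:5]1)[C@H:9](c1ccccc1Cl)[O:6]2`.

The methyl ester group sits on C7, a ring carbon of `COC(=O)[c:7]1[cH:5][cH:2][cH:4]o1` that is bonded directly to the ring oxygen. C4, the other ring carbon next to that oxygen, carries a hydrogen, and so do its neighbour C2 and C5, the neighbour of C7. In `[O:6]=[CH:9]c1ccccc1Cl`, the aldehyde carbon C9 holds a hydrogen and a phenyl ring, and that ring has a chlorine on the carbon next to the point of attachment. O6 is the aldehyde oxygen.

Two bonds form, C4-C9 and C7-O6. C9-O6 drops to a single bond. C4-C2 and C5-C7 each drop to a single bond, and C2-C5 rises to a double bond. The ring oxygen stays bonded to both C4 and C7, and the ester group stays on C7, which ends up with two oxygens on it. The product is `COC(=O)[C@]12C=C[C@H](O1)[C@H](c1ccccc1Cl)O2`.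

As drawn, from left to right, this step is a hetero-Diels-Alder reaction of a diene with a heterodienophile.

The saddle point and the minima on both sides were optimised at B3LYP-D3(BJ)/def2-SVP, and every other level here is a single point on those geometries. At the saddle point the reacting atoms form a ring of six atoms, and the shape is exo. How high is the barrier for this one saddle point? How far does that number differ from level to level? And what happens to the reaction energy across the same levels?

Convention for these notes: here the level is B3LYP-D3(BJ)/def2-SVP in the gas phase, energies are told in electronic energy and a barrier is measured from the separated molecules, save where something else is named.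

Shifts come ahead of the barriers, starting with the single point that keeps the basis set of the geometry's own level.

From B3LYP-D3(BJ)/def2-SVP to ωB97X-D/def2-SVP//B3LYP-D3(BJ)/def2-SVP the barrier, counted from the separated molecules, moves by 0.4 kcal/mol: the two values count as about the same; both barriers are in electronic energy in the gas phase.

The same functional with another basis set comes next.

From B3LYP-D3(BJ)/def2-SVP to ωB97X-D/6-311+G(d,p)//B3LYP-D3(BJ)/def2-SVP the barrier, counted from the separated molecules, rises by 2.1 kcal/mol; both barriers are in electronic energy in the gas phase.

Now the two remaining levels, which share one basis set.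

From B3LYP-D3(BJ)/def2-SVP to PBE0-D3(BJ)/def2-TZVP//B3LYP-D3(BJ)/def2-SVP the barrier, counted from the separated molecules, falls by 1.1 kcal/mol; both barriers are in electronic energy in the gas phase.

From B3LYP-D3(BJ)/def2-SVP to ωB97M-V/def2-TZVP//B3LYP-D3(BJ)/def2-SVP the barrier, counted from the separated molecules, moves by 0.2 kcal/mol: the two values count as about the same; both barriers are in electronic energy in the gas phase.

Now the barriers themselves, in that order. The starting value for this saddle point is a 24.9 kcal/mol barrier in electronic energy above the separated molecules at B3LYP-D3(BJ)/def2-SVP in the gas phase. Next in line comes a 25.3 kcal/mol barrier in electronic energy above the separated molecules at ωB97X-D/def2-SVP//B3LYP-D3(BJ)/def2-SVP in the gas phase. The calculation then has a 27.0 kcal/mol barrier in electronic energy above the separated molecules at ωB97X-D/6-311+G(d,p)//B3LYP-D3(BJ)/def2-SVP in the gas phase. For the first of the two levels that share a basis set, the saddle point carries a 23.8 kcal/mol barrier in electronic energy above the separated molecules at PBE0-D3(BJ)/def2-TZVP//B3LYP-D3(BJ)/def2-SVP in the gas phase. The second of them gives a 24.7 kcal/mol barrier in electronic energy above the separated molecules at ωB97M-V/def2-TZVP//B3LYP-D3(BJ)/def2-SVP in the gas phase.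

Now the other end of the path, the product against the two reactants, again in the same order. The step carries a reaction energy that comes to 11.9 kcal/mol in electronic energy between the separate, relaxed molecules of the two sides at B3LYP-D3(BJ)/def2-SVP in the gas phase. Next stands a reaction energy that comes to 6.7 kcal/mol in electronic energy between the separate, relaxed molecules of the two sides at ωB97X-D/def2-SVP//B3LYP-D3(BJ)/def2-SVP in the gas phase. After that comes a reaction energy that comes to 9.1 kcal/mol in electronic energy between the separate, relaxed molecules of the two sides at ωB97X-D/6-311+G(d,p)//B3LYP-D3(BJ)/def2-SVP in the gas phase. The calculation also has a reaction energy that comes to 7.5 kcal/mol in electronic energy between the separate, relaxed molecules of the two sides at PBE0-D3(BJ)/def2-TZVP//B3LYP-D3(BJ)/def2-SVP in the gas phase. The last entry is a reaction energy that comes to 5.4 kcal/mol in electronic energy between the separate, relaxed molecules of the two sides at ωB97M-V/def2-TZVP//B3LYP-D3(BJ)/def2-SVP in the gas phase.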